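Start from the drawing, with the groups on and next to the reacting atoms: `CN(C)C(=O)[C:2]1=[CH:10][C@H:8]2[CH2:4][CH2:9][C@@H:6]1[C:11](C#N)=[C:3]2C#N>>CN(C)C(=O)[c:2]1[cH:10][cH:8][c:3](C#N)[c:11](C#N)[cH:6]1.[CH2:4]=[CH2:9]`. The step drawn here, read from left to right, is a retro-Diels-Alder loss of an alkene from a bicyclooctadiene to an arene.

The reactant is a bicyclic diene with two bridgehead carbons, C8 and C6, each carrying one hydrogen and linked by three two-carbon bridges. One bridge is saturated: C4 and C9 are methylene carbons, with C4 on C8 and C9 on C6. The second bridge holds the C10-C2 double bond, with a hydrogen on C10 and the dimethylamide group on C2, attached through its carbonyl carbon. The third holds the C11-C3 double bond, with a cyano group on each of its carbons. Seen from the bridgeheads, C6 has C2 and C11 as neighbours, and each of these bears a substituent; C8 has C10, bearing only its hydrogen, and C3, bearing a cyano group.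

The two bonds that break are C8-C4 and C6-C9. The methylene pair leaves as ethene, and C9-C4 rises to a double bond. The six carbons C8, C10, C2, C6, C11 and C3 form a ring in the reactant, and that ring becomes the arene, a benzamide with its cyano groups on neighbouring ring carbons. C8-C10, C8-C3, C2-C6 and C6-C11, drawn single in the reactant, gain double-bond character. C10-C2 and C11-C3, drawn double in the reactant, become ring bonds of the arene.

Each barrier stands above the reactant at its lowest located minimum; the structures are the gas-phase ones throughout, and a solvent model is laid on them in single-point calculations; all barriers rest on electronic energies from B3LYP-D3(BJ)/def2-SVP. In the gas phase this step's barrier is 29.7 kcal/mol; in a conductor-like polarizable continuum model of acetonitrile it is 29.2 kcal/mol: the change of medium shifts the barrier by -0.5 kcal/mol. In the class as counted, 158 steps, a median shift of -0.7 kcal/mol is found, and a span of -1.2 kcal/mol to -0.1 kcal/mol for eight of ten; this step belongs to those counted and lies within that span. For a further step that belongs to this class, the estimate of the barrier in the conductor-like model of acetonitrile is the value in the gas phase less 0.7 kcal/mol, plus or minus 0.6 kcal/mol (so far does the span reach from its median); that margin is on the change of medium alone; the margin of this class is larger than half of its median shift (0.6 kcal/mol against 0.7 kcal/mol): in eight of ten counted steps the barrier shifts the same way, by -1.2 kcal/mol at one end and -0.1 kcal/mol at the other. With this step's own numbers the rule reads 29.7 kcal/mol less 0.7 kcal/mol, or 29.0 kcal/mol; in the conductor-like model of acetonitrile the calculation finds 29.2 kcal/mol; the two lie 0.2 kcal/mol apart, inside the margin; with nothing taken off the gap would be 0.5 kcal/mol.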